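Question: for the cycloaddition `COC(=O)[C:7](C#N)=[N+:9]=[N-:1].NC(=O)[CH:2]=[CH2:4]>>COC(=O)[C@@:7]1(C#N)[N:9]=[N:1][C@@H:2](C(N)=O)[CH2:4]1`, what would one forecast from the structures alone for the barrier, the lengths of the two forming bonds and the look of the transition state, and what does the calculation give?

On seeing the structures, the forecaster thought of a dipolar cycloaddition in which the diazo unit adds across the alkene. The forecaster reasoned that the diazo carbon carries the largest share of the occupied frontier orbital of its molecule, and that the unsubstituted alkene carbon carries the largest share of the empty frontier orbital of the other. The contact between these two carbons was therefore expected to be the stronger one, and its distance at the saddle point was expected to be the shorter of the two. The bond from the terminal nitrogen to the amide-bearing carbon should, in the forecaster's view, still be long there. The forecaster argued that the ester and cyano groups would draw electron density out of the diazo unit, and that the amide would do the same to the alkene. Neither molecule would then be a good donor, so the barrier was expected to lie above that of a well-matched pair. The forecaster reasoned that turning two pi bonds into two sigma bonds should release much energy, and that this should keep the transition state from being late. The forecaster concluded that the transition state would be central.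

Now the structures as drawn. In the naming used from here on, partner A is `COC(=O)[C:7](C#N)=[N+:9]=[N-:1]`, which bears N1, C7 and N9, and partner B is `[CH2:4]=[CH:2]C(N)=O`, which bears C2 and C4. C7 bears the ester group and the cyano group, and C2 bears the amide group. Two new bonds form, C7-C4 and N1-C2, and no bond breaks. The product `COC(=O)[C@:7]1(C#N)[CH2:4][C@H:2](C(N)=O)[N:1]=[N:9]1` is a ring of five atoms that contains a nitrogen-nitrogen double bond. The reacting atoms C7, N9, N1, C2 and C4 form a ring of five atoms at the transition state as well, and along the path the bonds change in one stage.

The geometry of the saddle point comes next. The optimised structure, which has a single imaginary frequency of 441i cm-1, shows a C7-C4 distance of 2.14 Å at the transition state. The forecast of 2.25 Å for C7-C4 came out 0.11 Å too long, which counts as a hit. The other contact in the same structure is an N1-C2 distance of 2.22 Å. On this second length, the forecast of 2.55 Å for N1-C2 came out 0.33 Å too long. For reference, the ring once closed has a C7-C4 distance of 1.55 Å at the product end of the path and an N1-C2 distance of 1.48 Å.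

How high is the climb? A convention is needed here: unless something else is named, an energy here is an electronic energy at ωB97M-V/def2-TZVP on geometries from B3LYP-D3(BJ)/def2-SVP in the gas phase, and a barrier is counted from the complex of the two partners. The saddle point is reached over a 23.4 kcal/mol barrier in electronic energy above the complex of the two partners at ωB97M-V/def2-TZVP//B3LYP-D3(BJ)/def2-SVP in the gas phase. The blind forecast of 17.0 kcal/mol for the barrier in electronic energy above the complex of the two partners at ωB97M-V/def2-TZVP//B3LYP-D3(BJ)/def2-SVP in the gas phase came out 6.4 kcal/mol too low. The step as a whole has a reaction energy in electronic energy between the minima at the two ends of the path at ωB97M-V/def2-TZVP//B3LYP-D3(BJ)/def2-SVP in the gas phase that comes to -23.0 kcal/mol.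

How far have the bonds come at the saddle point? A word on terms: by bond order is meant the Wiberg bond order in the IAO basis, by charge the IAO charge, at B3LYP-D3(BJ)/def2-SVP. The calculation finds that C7-C4 has made 41% of its change in bond order at the transition state and that N1-C2 has made 34% of its change in bond order. Over both bonds, on average the two forming bonds stand at 37% of their change in bond order. As to the position of the saddle point along the path, the blind forecast that the transition state would be central does not hold: this is an early transition state.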